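`[N-:5]=[N+:3]=[O:4].Fc1ccc(C[C:9]#[CH:8])cc1`

Read from the structures, a hydrogen sits on C8 and a methylene group on C9 of the alkyne, and O4 and N5 stand at the two ends of the three-atom chain in `[N-:5]=[N+:3]=[O:4].Fc1ccc(C[C:9]#[CH:8])cc1>>Fc1ccc(C[c:9]2[n:5][n:3][o:4][cH:8]2)cc1`. As drawn, from left to right, this step is a 1,3-dipolar cycloaddition of nitrous oxide to an alkyne. N5 is drawn with a formal negative charge and the central N3 with a formal positive charge, and N3-N5 and O4-N3 are drawn as double bonds. The methylene group joins the alkyne to a benzene ring, and fluorine stands para to it on that ring. C8-C9 is the triple bond of the alkyne, at the end of its carbon chain. Two new bonds form between the molecules: O4-C8 joins the oxygen to the hydrogen-bearing alkyne carbon, and N5-C9 joins the negatively charged terminal nitrogen to the alkyne carbon that bears the methylene group. The drawn product has a five-membered ring with the atom sequence C9, N5, N3, O4, C8, in which C8-C9, N3-N5 and O4-N3 are ring bonds too, and it carries no formal charge. Each barrier stands above the separated molecules; every barrier here is an electronic energy at B3LYP-D3(BJ)/def2-SVP; nothing was optimised in a solvent model: the gas-phase geometries are kept, and the energy in such a model is computed on them as they are. For this step a barrier of 24.9 kcal/mol in a conductor-like polarizable continuum model of acetonitrile stands beside one of 23.8 kcal/mol in the SMD (solvation model based on density) continuum model of acetonitrile; that makes a shift of -1.1 kcal/mol. In the class as counted, 99 steps, the median shift of the barrier is -1.1 kcal/mol; eight of ten lie between -1.2 kcal/mol and -0.7 kcal/mol; this step belongs to those counted and lies within that span. When a further step of the class is taken up, the class's rule gives that step's barrier in the SMD model of acetonitrile as the one in the conductor-like model of acetonitrile less 1.1 kcal/mol, in most cases within 0.4 kcal/mol, the span's greatest distance from the median; the margin is on the shift alone, not on how true either model is. Put to this step, the rule gives 24.9 kcal/mol less 1.1 kcal/mol, or 23.8 kcal/mol: to the tenth the barrier computed in the SMD model of acetonitrile; with nothing taken off the gap would be 1.1 kcal/mol.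

How often such an estimate holds was counted on some computed cases of the class; for further cases it may hold less often.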